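The question is how high the barrier of `[CH2:9](CCC[N:5]([C@H](c1ccccc1)C)Cc1ccccc1N)[Br:4]>>Nc1ccccc1C[N+:5]1([C@H](c2ccccc2)C)CCC[CH2:9]1.[Br-:4]` is and how long N5-C9 and C9-Br4 are at the saddle point.

The forecaster reasoned that a neutral molecule would become an ion pair here, and it judged this to be the main obstacle to the step. The change drawn is a displacement of bromide by an amine of the same chain, which closes a ring. In the reactant N5 carries a phenylethyl group, a benzyl group with an ortho amino group, and a chain bearing Br4 on C9. In the product N5-C9 is a new bond, C9-Br4 is lost, and N5 carries a formal positive charge beside bromide.

The forecaster expected a late transition state from that separation of charge. It expected C9-Br4 to be strongly stretched and N5-C9 to be fairly advanced. Several things should ease the step. The tether should keep the free energy penalty of closing the ring small. Bromide should leave readily, and C9 should be open to attack as a primary center. The forecaster judged five-membered closure favorable, although the short tether would bend the nitrogen-carbon-bromine angle somewhat away from linear. The phenylethyl and benzyl groups should work against the step as N5 becomes quaternary, and the forecaster thought this would offset part of the nitrogen's donor strength. The forecaster reasoned that the ortho amino group might reach toward the departing bromide and ease the barrier if the molecule adopted such a shape. It thought the aromatic rings would also ease the separation of charge.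

A neural network potential named OrbMol v2 provided both energies and geometries. The scale is gas-phase free energy (298 K and 1 atm, low modes treated after Grimme), from the minimum at the start of the path, unless noted. The height of the step comes out as a barrier of 25.7 kcal/mol. The blind guess of 23.0 kcal/mol for the barrier lies 2.7 kcal/mol under the calculated value. The overall step has a reaction energy of 2.3 kcal/mol, from one end of the path to the other, where the products lie together as an ion pair. One initial conformer lies behind the barrier.

Next comes the geometry, and with it the bond orders: the Wiberg bond orders are those of GFN2-xTB. The calculation yields C9-Br4 of length 1.95 Å at the start of the path and C9-Br4 measuring 2.50 Å at the saddle. The guess of 2.58 Å for C9-Br4 is 0.08 Å longer than the calculated value. The same bond carries a C9-Br4 bond order of 0.55.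

Turning to the other bond, the saddle point shows an N5-C9 bond order of 0.33. The product carries N5-C9 measuring 1.52 Å at the product end of the path, and the saddle point has N5-C9 of length 2.05 Å at the transition state. The guess of 2.08 Å for N5-C9 is 0.03 Å longer than the calculated value. The potential approximates ωB97M-V with def2-TZVPD. The reaction energy is uphill only because nothing solvates the ions in the gas phase: in a polar solvent such a ring closure runs downhill, to the ammonium salt.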